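In `O=[C:6]=[C:5](Cl)Cl.CC(C)C[C:3]#[C:2]C(F)(F)F>>CC(C)C[C:3]1=[C:2](C(F)(F)F)[C:5](Cl)(Cl)[C:6]1=O`, two chlorine atoms sit on C5, a trifluoromethyl group sits on C2, and the methylene carbon of an isobutyl group sits on C3, while C6 is bonded to an oxygen atom and to C5. The step drawn here, read from left to right, is a [2+2] cycloaddition of a ketene with an alkyne to a cyclobutenone. The left side holds two molecules. One of them, `O=[C:6]=[C:5](Cl)Cl`, is a row of three atoms joined by two double bonds, oxygen to C6 and C6 to C5, and C6 has no further substituent. The other, `CC(C)C[C:3]#[C:2]C(F)(F)F`, is an alkyne with a triple bond between C3 and C2, and its two ends are different: the isobutyl chain branches into two methyl groups one carbon beyond the methylene, and the trifluoromethyl carbon bears three fluorine atoms and no hydrogen. The right side holds a single molecule, `CC(C)C[C:3]1=[C:2](C(F)(F)F)[C:5](Cl)(Cl)[C:6]1=O`, built on a four-membered carbon ring with a ketone in it. Two bonds form. The new bond C5-C2 joins the carbon with the chlorine atoms to the carbon with the trifluoromethyl group, and the new bond C6-C3 joins the carbonyl carbon to the carbon with the isobutyl group. C5-C6 drops to a single bond, and C3-C2 drops to a double bond, the one double bond between ring atoms in the product. No atom leaves either molecule, and the drawing shows no bond broken outright. C5 ends with four single bonds, and C6 stands between C5 and C3 in the ring. The two levels differ in how the energy is computed, not in the structures: the geometries are those of B3LYP-D3(BJ)/def2-SVP; all energies are electronic energies in the gas phase; reaction energies are differences between the separate, relaxed molecules of the two sides. This step's reaction energy is -50.1 kcal/mol at B3LYP/def2-SVP and -59.5 kcal/mol at B3LYP-D3(BJ)/def2-SVP; the shift is -9.4 kcal/mol. Within the class, over 108 counted steps, the median shift is -6.2 kcal/mol and eight of ten fall between -8.9 kcal/mol and -4.2 kcal/mol; among those counted, this step lies under that span. For a further step in this class, take 6.2 kcal/mol off its reaction energy at B3LYP/def2-SVP to estimate the one at B3LYP-D3(BJ)/def2-SVP, allowing 2.7 kcal/mol (how far that span reaches from its median); it is the shift's spread that the margin measures: how near either level comes to the true value is another matter. Applied to this step, the rule turns -50.1 kcal/mol into -56.3 kcal/mol (less 6.2 kcal/mol); the calculation at B3LYP-D3(BJ)/def2-SVP has -59.5 kcal/mol; the difference, 3.2 kcal/mol, is outside the margin; without the median shift the two values lie 9.4 kcal/mol apart.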